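How high is the barrier when this small oxygen ring springs open, and how far does that figure differ from one setting to the next?

Start with the groups on the reacting atoms, as the drawing has them: `C[C@@H:6]1[CH:1]=[CH:7][O:8]1>>C/[CH:6]=[CH:1]/[CH:7]=[O:8]`. C6 carries a methyl group and one hydrogen, and it is the stereocentre of the reactant. C1 and C7 carry one hydrogen each and are joined by the double bond. O8 carries no group at all; it links C7 to C6. Walk round the drawing and you count a ring of four members: C6, C1, C7, O8. So the oxygen sits directly on the alkene carbon C7 at one side and on the methyl-bearing carbon C6 at the other.

Now the other side of the arrow. The product has the same four carbons and the same oxygen, so nothing enters or leaves, and reactant and product are isomers. It is an open chain that ends in an aldehyde at C7 and keeps the methyl group on C6. Comparing the two drawings gives the list of changes. O8-C6 breaks, and with it the ring is lost. O8-C7 rises to a double bond, the carbonyl of the aldehyde. C1-C6 rises to a double bond as well, and C7-C1 drops to a single bond. The stereocentre at C6 disappears with that change, and the alkene of the product is drawn trans, with the methyl group and the aldehyde carbon on opposite sides. Every ring atom has a bond that changes, and all four changes belong to the same step.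

Each number in a solvent rests on single points at the gas-phase geometries, in electronic energy at B3LYP-D3(BJ)/def2-SVP, and is set against the gas phase; the barrier is counted from the minimum at the reactant end of the path; up to 0.5 kcal/mol counts as about the same. The saddle point here links the closed ring with the open chain. The calculation gives this ring opening a barrier of 23.0 kcal/mol in the gas phase. The conductor-like model lowers the barrier by 1.5 kcal/mol in acetonitrile and lowers it by 0.8 kcal/mol in toluene. SMD lowers the barrier by 1.1 kcal/mol in acetonitrile and lowers it by 0.4 kcal/mol in toluene: the second counts as about the same as in the gas phase. Which of the two continuum models is used, the conductor-like one or SMD, moves the barrier by no more than 0.5 kcal/mol for either solvent. Charges are IAO charges. The labelled atoms are C6, C1, C7 and O8, the ring atoms as drawn, where O8-C6 breaks, O8-C7 and C1-C6 each rise to a double bond, and C7-C1 drops to a single bond. At the transition state the labelled atoms bear 0.16 e more charge, signs aside, than at the reactant end of the path. Take 100 steps computed alike whose labelled atoms bear over 0.10 e more charge, signs aside, at the transition state: acetonitrile in the conductor-like model lowers the barrier in 71 of them, leaves it about the same in 20 and raises it in 9; this step is among the 71 with the lower barrier; in SMD acetonitrile lowers this step's barrier.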